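`O=[c:8]1[o:4][n:2][c:9]([CH:3]2CC2)[o:7]1>>O=[C:8]=[O:4].C1C[CH:3]1[N:2]=[C:9]=[O:7]`

`C[CH:3](C)[c:9]1[n:2][o:4][c:8](=O)[o:7]1>>C[CH:3](C)[N:2]=[C:9]=[O:7].O=[C:8]=[O:4]`

The two reactions drawn here belong to one class: read from left to right, each is a loss of carbon dioxide from a dioxazolone to an isocyanate (the Lossen type).

The single change between the two structures is the group on C9: a cyclopropyl group in the cyclopropyl member, an isopropyl group in the isopropyl member. The rest of each reactant is the same dioxazolone, a five-membered heterocycle with a carbonyl oxygen outside the ring. The ring runs C9, N2, O4, C8, O7, and C8 bears the carbonyl oxygen. Each group is bonded to C9 through its methine carbon C3, which is itself a reacting atom, so the changed group stands directly on the bonds that are made and broken. In both reactions C3-N2 forms, and C3-C9, N2-O4 and C8-O7 break, which carries the group from C9 to N2. C8 and O4 leave with the carbonyl oxygen as carbon dioxide. N2, C9 and O7 remain as the isocyanate chain on C3, giving cyclopropyl isocyanate and isopropyl isocyanate.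

All barriers here come from one level, B3LYP-D3(BJ)/def2-SVP, in the gas phase; the zero of both barriers is the reactant at its lowest located minimum; no lower barrier is named where the two lie within 1.0 kcal/mol; the geometries come from B3LYP-D3(BJ)/def2-SVP for both kinds of energy, the harmonic frequencies from the same level; zero-point-corrected means that the zero-point energy of the harmonic vibrations is added to the electronic energy.

The cyclopropyl member's barrier stands at 42.0 kcal/mol and the isopropyl member's at 37.2 kcal/mol in electronic energy; the isopropyl member's is the lower by 4.8 kcal/mol.

In the zero-point-corrected energy, the cyclopropyl member has a barrier of 38.7 kcal/mol and the isopropyl member one of 34.0 kcal/mol; the isopropyl member's is the lower by 4.7 kcal/mol.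

The change from electronic energy to the zero-point-corrected energy moves the cyclopropyl member's barrier by -3.3 kcal/mol and the isopropyl member's by -3.2 kcal/mol; with its sign, as the isopropyl member's barrier less the cyclopropyl member's, the gap reads -4.8 kcal/mol and then -4.7 kcal/mol: a move of 0.1 kcal/mol.

For the 269 pairs counted in this class, which 190 reactions make up, the sizes of the moves have these medians: 3.2 kcal/mol for a barrier, 0.1 kcal/mol for a gap; for eight of ten gaps the move is 0.1 kcal/mol or less; 63 of the pairs have a gap that is called in electronic energy: in the zero-point-corrected energy the order is kept in 55 of these, turned round in none and too close to call in 8; this pair is one of those counted.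

When a further pair of the class is taken up, the estimate of the gap in the zero-point-corrected energy is the gap in electronic energy, to within 0.1 kcal/mol in eight cases of ten; against a gap's 0.1 kcal/mol, a barrier's own median move is 3.2 kcal/mol: twice as much or more; these numbers are on the change of the kind of energy alone, not on how true the harmonic treatment is.

The gap of this pair moves by 0.1 kcal/mol, which lies within the 0.1 kcal/mol that covers eight cases of ten; the order of the two holds, with the isopropyl member the lower in electronic energy as in the zero-point-corrected energy.

How often such an estimate holds was counted on some computed cases of the class; for further cases it may hold less often.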